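Student: Take `C[N-:4][N+:2]#[C:6]c1cccc(F)c1.N#CC[N:8]=[CH2:3]>>C[N:4]1[N:2]=[C:6](c2cccc(F)c2)[N:8](CC#N)[CH2:3]1`. How do I think this step through from the drawing alone?

Tutor: Begin with the frontier orbitals of the two molecules. partner A is `C[N-:4][N+:2]#[C:6]c1cccc(F)c1`, which bears N2, N4 and C6, and partner B is `[CH2:3]=[N:8]CC#N`, which bears C3 and N8. Partner A has the HOMO of partner A at -6.0 eV at B3LYP-D3(BJ)/def2-SVP and the LUMO of partner A at -1.6 eV at B3LYP-D3(BJ)/def2-SVP. Partner B has the HOMO of partner B at -7.7 eV at B3LYP-D3(BJ)/def2-SVP and the LUMO of partner B at -0.9 eV at B3LYP-D3(BJ)/def2-SVP. Which partner gives electrons to the other, judged by the closer pairing of a filled and an empty orbital? Here, the gap from the HOMO of partner B to the LUMO of partner A at B3LYP-D3(BJ)/def2-SVP, 6.1 eV, is larger than the gap from the HOMO of partner A to the LUMO of partner B at B3LYP-D3(BJ)/def2-SVP, 5.0 eV.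

Now look at the drawing itself. The step drawn here, read from left to right, is a 1,3-dipolar cycloaddition of a nitrile imine to an imine. The product holds a ring of five atoms. Two bonds form: C6-N8 and N4-C3. C6-N2 is drawn triple in partner A and double in the product, and N8-C3 drops to a single bond. Next, read off the groups on the reacting atoms. C6 carries the fluorophenyl ring, N4 carries a methyl group, N8 carries the cyanomethyl group, and C3 is a methylene end.

That leaves several open questions. How long are the new bonds at the saddle point? Do they advance evenly? Where between the two ends of the path does the saddle point lie?

The optimised structure has C6-N8 at 2.22 Å and N4-C3 at 2.34 Å at the transition state. The finished ring has a C6-N8 distance of 1.42 Å at the product end of the path and an N4-C3 distance of 1.46 Å. To judge progress, we need bond orders, and the charges are IAO charges and the bond orders are of Wiberg's kind, in the IAO basis, at B3LYP-D3(BJ)/def2-SVP. The saddle point shows a C6-N8 bond order of 0.23 at the transition state and an N4-C3 bond order of 0.24. Its old bonds carry a C6-N2 bond order of 2.05, an N8-C3 bond order of 1.71 and an N4-N2 bond order of 1.43. In the calculation, the two forming bonds have made 22% of their change in bond order on average, and at the transition state, N4-C3 and C6-N8 are about equally far along. The saddle point is early, and the path has a single stage.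

Now we can turn to energies, and what follows is electronic energy at PBE0-D3(BJ)/def2-TZVP on geometries from B3LYP-D3(BJ)/def2-SVP in the gas phase, with each barrier counted from the separated molecules, wherever nothing else is named. What does it cost to bend each partner into its shape at the saddle point? Here, the electronic distortion energy of partner A at B3LYP-D3(BJ)/def2-SVP in the gas phase, 11.3 kcal/mol, is larger than that of partner B, 3.8 kcal/mol. Opposite that cost stands an electronic interaction energy of -20.0 kcal/mol between the two distorted partners at the transition state at B3LYP-D3(BJ)/def2-SVP in the gas phase.

How high is the barrier, then? The calculation gives a -1.4 kcal/mol barrier at PBE0-D3(BJ)/def2-TZVP//B3LYP-D3(BJ)/def2-SVP in the gas phase, in electronic energy, above the separated molecules. Beside it stands a 5.0 kcal/mol barrier at PBE0-D3(BJ)/def2-TZVP//B3LYP-D3(BJ)/def2-SVP in the gas phase, in electronic energy, above the complex of the two partners. The minus sign means that the saddle point lies below the separated molecules, which first bind to a complex 6.4 kcal/mol below them.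

And where does the step end? It ends with a reaction energy of -64.7 kcal/mol at PBE0-D3(BJ)/def2-TZVP//B3LYP-D3(BJ)/def2-SVP in the gas phase, in electronic energy, between the separate, relaxed molecules of the two sides.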